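How high is the barrier when this four-membered ring opens, and how far does that figure differ from one calculation to the next?

Let us begin with the drawing of reactant and product: `CC(=O)O[C@@H:2]1[C:1](=O)[CH:6]=[C:4]1C>>CC(=O)O/[CH:2]=[C:4](\C)[CH:6]=[C:1]=O`. Start at C2, which carries one hydrogen and the acetate oxygen. Its neighbour C1 is the ketone carbon, with its oxygen attached by a double bond. On the other side of C2 stands C4, which bears the methyl group, and C6 carries one hydrogen. Walk round the ring and you meet C2, C1, C6 and C4, then C2 again. The reactant is therefore a cyclobutenone, with its carbon-carbon double bond between C6 and C4, opposite the bond joining C1 and C2.

Now read the right-hand side. The ring has gone, and the four carbons form an open chain running C2, C4, C6, C1. Count the changes one at a time. One bond breaks and none forms: C1-C2 breaks. At the ketone end, C1-C6 rises to a double bond. C1 now stands between two double bonds, one to C6 and one to its oxygen, and that unit is a ketene. At the other end, C4-C2 rises to a double bond, so the acetate oxygen ends up on an alkene carbon. Between these two, C6-C4 drops to a single bond. The methyl group stays on C4 and the acetate group stays on C2, and C2 is a stereocentre in the reactant and no longer one in the product. The reactant and the product are joined by a single saddle point, and its height is the number to ask for.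

Each number in a solvent rests on single points at the gas-phase geometries, in electronic energy at B3LYP-D3(BJ)/def2-SVP, and is set against the gas phase; the barrier is counted from the minimum at the reactant end of the path; up to 0.5 kcal/mol counts as about the same. The bond that breaks in this step is C1-C2, between the ketone carbon and the carbon with the acetate oxygen. In the calculation the ring opening has a barrier of 22.0 kcal/mol in the gas phase. In the conductor-like model acetonitrile raises the barrier by 1.7 kcal/mol and toluene raises it by 0.9 kcal/mol. In SMD acetonitrile raises the barrier by 2.1 kcal/mol and toluene raises it by 1.5 kcal/mol. Between the conductor-like model and SMD the barrier differs most for toluene: by 0.6 kcal/mol, SMD's being the higher. By charge is meant the IAO charge. The labelled atoms are the ring carbons of the drawn reactant, C1, C2, C4 and C6: C1-C2 breaks, C1-C6 rises to a double bond, C4-C2 rises to a double bond, and C6-C4 drops to a single bond. Signs aside, the labelled atoms bear 0.13 e more charge at the transition state than at the reactant end of the path. Take 100 steps computed alike whose labelled atoms bear over 0.10 e more charge, signs aside, at the transition state: acetonitrile in the conductor-like model lowers the barrier in 64 of them, leaves it about the same in 21 and raises it in 15; this step is among the 15 with the higher barrier; in SMD acetonitrile raises this step's barrier.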